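Which bonds have to be made and broken, atom by atom, in `CC(=O)N[c:9]1o[cH:8][cH:7][cH:4]1.C[N:6]=[O:5]>>CC(=O)N[C@:9]12O[C@H:8]([CH:7]=[CH:4]1)[N:6](C)[O:5]2`? As drawn, from left to right, this step is a hetero-Diels-Alder reaction of a diene with a heterodienophile. C8-N6 and C9-O5 are the two new bonds, and no pair of bonded atoms comes apart. The diene is `CC(=O)N[c:9]1[cH:4][cH:7][cH:8]o1`, a five-membered furan ring of C9, C4, C7, C8 and one ring oxygen, written with C4-C9 and C8-C7 as its double bonds. C9 carries an acetamido group through the amide nitrogen, and C8 carries a hydrogen. The heterodienophile is nitrosomethane, `C[N:6]=[O:5]`, in which N6 bears a methyl group and a double bond to the terminal oxygen O5. On the product side, C8-C7 drops to a single bond, C4-C9 drops to a single bond, and N6-O5 drops to a single bond. C7-C4 rises to a double bond. The product `CC(=O)N[C@@:9]12[CH:4]=[CH:7][C@@H:8](O1)[N:6](C)[O:5]2` is a bridged bicycle with C9 and C8 as bridgeheads, linked by three bridges: the ring oxygen, the pair C4 and C7, and the pair O5 and N6. Both bridgeheads are drawn as stereocentres; C8 bears a hydrogen and C9 bears none.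

A reaction energy is the difference between the separate, relaxed molecules of the two sides; electronic energies in the gas phase are used throughout; one set of geometries, optimised at B3LYP-D3(BJ)/def2-SVP, serves both levels. The reaction energy of this step is -5.1 kcal/mol at B3LYP-D3(BJ)/def2-SVP, -0.5 kcal/mol at B3LYP-D3(BJ)/def2-TZVP; that is a shift of +4.6 kcal/mol. In this class, with 648 steps counted, the median shift is +6.6 kcal/mol, with eight of ten between +4.2 kcal/mol and +7.8 kcal/mol; this step, one of those counted, lies inside that span. For a further step of this class, the class's rule gives that step's reaction energy at B3LYP-D3(BJ)/def2-TZVP as the one at B3LYP-D3(BJ)/def2-SVP plus 6.6 kcal/mol, give or take 2.4 kcal/mol, as far as that span reaches from the median; the margin is on the shift between the two levels alone, not on how accurate either level is. On this step: -5.1 kcal/mol plus 6.6 kcal/mol gives 1.5 kcal/mol, where B3LYP-D3(BJ)/def2-TZVP gives -0.5 kcal/mol; the two values lie 2.0 kcal/mol apart, inside the margin. On the same geometries the more reliable ωB97M-V/def2-TZVP gives this step a reaction energy of -9.7 kcal/mol.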